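The forecaster reasoned from the structures alone that sulfur would be the key feature of this step.

The step as drawn is `CC[C:1]1=[CH:9][CH2:3][S:2][CH:4]=[CH:5]1>>CC/[C:1]([CH:9]=[CH2:3])=[CH:5]/[CH:4]=[S:2]`. As drawn, from left to right, this step is a six-electron ring opening of a 2H-thiopyran, in which the bond from sulfur to the saturated ring carbon breaks, to an open-chain thiocarbonyl compound with a cis middle double bond.

What can be read off the drawing? The reactant is a six-membered ring with one sulfur atom and an ethyl group. The ethyl group stands on C1, and C3 is the saturated ring carbon. S2-C3 breaks. In the drawn product C3-C9 rises to a double bond, C1-C5 rises to a double bond and S2-C4 rises to a double bond. In the same step C9-C1 drops to a single bond and C5-C4 drops to a single bond.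

How hard should the opening be? The forecaster reasoned that bonds from sulfur to carbon are long and weak, and that this should lower the cost of stretching S2-C3. The forecaster also argued that the carbon-sulfur double bond at C4 would be a poor pi bond. The open chain should therefore be less stable than the ring.

What should the transition state look like? The forecaster concluded that it should lie late and look more like the open chain than the ring. S2-C3 was expected to be stretched well past a normal carbon-sulfur single bond at that point. The forecaster judged that the unfavourable balance between the two ends would push the barrier upward.

Now the breaking bond itself. The optimised structures have S2-C3 at 1.84 Å at the reactant end of the path and S2-C3 at 2.59 Å at the transition state. The forecast of 2.35 Å for S2-C3 proved 0.24 Å too short.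

Length is one measure, and bonding is another. The bond orders are of Wiberg's kind, in the IAO basis and the charges are IAO charges, at B3LYP-D3(BJ)/def2-SVP. How far has the breaking bond travelled? The calculation has an S2-C3 bond order of 0.32 at the transition state, and S2-C3 stands at 74% of its change in bond order. Next come an S2-C4 bond order of 1.58, a C3-C9 bond order of 1.58 and a C1-C5 bond order of 1.43. Beside them stand a C9-C1 bond order of 1.29 and a C5-C4 bond order of 1.35. The blind forecast that the transition state would be late holds: this is a late transition state.

What do the two ends of the breaking bond carry? The calculation has S2 with a charge of 0.18 e at the reactant end of the path and S2 with a charge of -0.03 e at the transition state. The methylene end shows C3 with a charge of -0.31 e at the reactant end of the path and C3 with a charge of -0.21 e at the transition state.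

Does anything interrupt the way from ring to chain? The path runs in one stage.

That leaves the energy of the opening. Energies are given in electronic energy with zero-point energy at B3LYP-D3(BJ)/def2-TZVP//B3LYP-D3(BJ)/def2-SVP in the gas phase and a barrier is counted from the minimum at the reactant end of the path, unless something else is named. Between ring and chain the calculation places a 19.6 kcal/mol reaction energy in electronic energy with zero-point energy between the minima at the two ends of the path at B3LYP-D3(BJ)/def2-TZVP//B3LYP-D3(BJ)/def2-SVP in the gas phase. The way over the transition state requires a barrier of 22.5 kcal/mol in electronic energy with zero-point energy above the minimum at the reactant end of the path at B3LYP-D3(BJ)/def2-TZVP//B3LYP-D3(BJ)/def2-SVP in the gas phase. The blind forecast of 30.0 kcal/mol for the barrier in electronic energy with zero-point energy above the minimum at the reactant end of the path at B3LYP-D3(BJ)/def2-TZVP//B3LYP-D3(BJ)/def2-SVP in the gas phase proved 7.5 kcal/mol too high. For steps of this kind the more reliable ωB97M-V/def2-TZVP puts the barrier about 8 kcal/mol higher than B3LYP-D3(BJ)/def2-TZVP does.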